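The bonds to make and break come straight from the drawing, `Fc1ccc([N:1]=[N+:3]=[N-:7])cc1.FC(F)(F)C[C:2]#[CH:4]>>Fc1ccc(-[n:1]2[n:3][n:7][c:2](CC(F)(F)F)[cH:4]2)cc1`: N1-C4 and N7-C2 have to be made, and no bond has to break. Look at the ends you are joining. N1 and N7 are the two outer nitrogens of the azide `[N-]=[N+]=Nc1ccc(F)cc1`, and C2 and C4 are the two carbons of the triple bond in the alkyne `C#CCC(F)(F)F`. The product carries a five-membered ring.

As drawn, from left to right, this step is a 1,3-dipolar cycloaddition of an azide to an alkyne.

What is open here? How high is the climb to the saddle point, and how far down does the path end? And when someone says "the barrier", which number do they mean? One saddle point can be quoted in several ways, all of them correct, so fix a convention before you quote anything. The setting, unless another is named: electronic energy, ωB97M-V/def2-TZVP//B3LYP-D3(BJ)/def2-SVP, the gas phase, with a barrier measured from the separated molecules. For this step, the calculation gives a 19.1 kcal/mol barrier in electronic energy above the separated molecules at ωB97M-V/def2-TZVP//B3LYP-D3(BJ)/def2-SVP in the gas phase.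

Now walk through the kinds of energy. What do you have once the zero point comes in? You have a 19.6 kcal/mol barrier in electronic energy with zero-point energy above the separated molecules at ωB97M-V/def2-TZVP//B3LYP-D3(BJ)/def2-SVP in the gas phase. For comparison, at B3LYP-D3(BJ)/def2-SVP in the gas phase, electronic energy with zero-point energy in place of electronic energy moves the barrier, counted from the separated molecules, by 0.5 kcal/mol: the two values count as about the same. Enthalpy comes next, and here you get a 19.5 kcal/mol barrier in enthalpy above the separated molecules at ωB97M-V/def2-TZVP//B3LYP-D3(BJ)/def2-SVP in the gas phase. Beside it, at B3LYP-D3(BJ)/def2-SVP in the gas phase, enthalpy in place of electronic energy moves the barrier, counted from the separated molecules, by 0.4 kcal/mol: the two values count as about the same.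

The free energy of activation is the free-energy gap between the saddle point and the starting molecules at a given temperature and standard state. What does the harmonic treatment give? You get a 31.1 kcal/mol barrier in free energy (harmonic, 1 atm) above the separated molecules at ωB97M-V/def2-TZVP//B3LYP-D3(BJ)/def2-SVP in the gas phase. With the other treatment of the low modes, you find a 32.9 kcal/mol barrier in free energy (low modes after Grimme, 1 atm) above the separated molecules at ωB97M-V/def2-TZVP//B3LYP-D3(BJ)/def2-SVP in the gas phase. Now turn to the standard state. The harmonic treatment there gives a 29.2 kcal/mol barrier in free energy (harmonic, 1 M) above the separated molecules at ωB97M-V/def2-TZVP//B3LYP-D3(BJ)/def2-SVP in the gas phase. Both changes at once bring a 31.0 kcal/mol barrier in free energy (low modes after Grimme, 1 M) above the separated molecules at ωB97M-V/def2-TZVP//B3LYP-D3(BJ)/def2-SVP in the gas phase. For comparison, at B3LYP-D3(BJ)/def2-SVP in the gas phase, free energy (low modes after Grimme, 1 M) in place of electronic energy raises the barrier, counted from the separated molecules, by 11.9 kcal/mol.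

What about the method itself? Keep the structures and go back to electronic energy. With the saddle point and the minima on both sides kept as optimised at B3LYP-D3(BJ)/def2-SVP, the barrier in electronic energy above the separated molecules in the gas phase comes to 13.6 kcal/mol at B3LYP-D3(BJ)/def2-SVP, 16.8 kcal/mol at B3LYP-D3(BJ)/def2-TZVP, 16.2 kcal/mol at PBE0-D3(BJ)/def2-TZVP, 21.1 kcal/mol at ωB97X-D/def2-TZVP and 19.1 kcal/mol at ωB97M-V/def2-TZVP. Take the shifts one at a time. First, going from B3LYP-D3(BJ)/def2-SVP to B3LYP-D3(BJ)/def2-TZVP//B3LYP-D3(BJ)/def2-SVP, in electronic energy in the gas phase, raises the barrier, counted from the separated molecules, by 3.2 kcal/mol. Next, going from B3LYP-D3(BJ)/def2-SVP to PBE0-D3(BJ)/def2-TZVP//B3LYP-D3(BJ)/def2-SVP, in electronic energy in the gas phase, raises the barrier, counted from the separated molecules, by 2.6 kcal/mol. And finally, going from B3LYP-D3(BJ)/def2-SVP to ωB97X-D/def2-TZVP//B3LYP-D3(BJ)/def2-SVP, in electronic energy in the gas phase, raises the barrier, counted from the separated molecules, by 7.5 kcal/mol.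

Does a surrounding medium shift the number? Take the continuum models in turn. In the first, the barrier, counted from the separated molecules, rises by 1.8 kcal/mol on the way from the gas phase into a conductor-like polarizable continuum model of acetonitrile, at B3LYP-D3(BJ)/def2-SVP, in electronic energy. In the second, the barrier, counted from the separated molecules, moves by 0.7 kcal/mol on the way from the gas phase into the SMD (solvation model based on density) continuum model of acetonitrile, at B3LYP-D3(BJ)/def2-SVP, in electronic energy: the two values count as about the same. In the third, the barrier, counted from the separated molecules, moves by 0.2 kcal/mol on the way from the gas phase into the SMD (solvation model based on density) continuum model of toluene, at B3LYP-D3(BJ)/def2-SVP, in electronic energy: the two values count as about the same.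

Where does the step lead? The step has a reaction energy that comes to -67.6 kcal/mol in electronic energy between the minima at the two ends of the path at B3LYP-D3(BJ)/def2-SVP in the gas phase. It also has a reaction energy that comes to -69.6 kcal/mol in electronic energy between the minima at the two ends of the path at ωB97M-V/def2-TZVP//B3LYP-D3(BJ)/def2-SVP in the gas phase.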